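`[H]/[N:2]=[C:4](\C)C(=C)C[NH:7][OH:5]`

Let us start with the bonds, and you can follow them on the labelled structures as we go. N7-C4 forms. N2-H5 forms. O5-H5 breaks. The remaining entry on our list is C4-N2, which is drawn double in the reactant and drops to a single bond in the product.

Here is the reactant, `[H]/[N:2]=[C:4](\C)C(=C)C[NH:7][OH:5]`. You see an imine, N2 doubly bonded to C4, with a methyl group on C4. The other substituent on C4 is a carbon carrying a terminal methylene group, and from that carbon a methylene link runs on to N7. N7 carries O5, and O5 carries H5. Now the product, `C=C1C[N@H+:7]([O-:5])[C@:4]1(C)[NH2:2]`. What has happened? N7 is joined to C4, so a ring of four atoms has closed. N7 now bears a formal positive charge, O5 a formal negative charge, and the former H5 sits on N2, which has become an amino group on C4.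

Which atoms take part? Count them: C4, N2, H5, O5 and N7, a ring of five reacting atoms at the transition state.

That leaves you with questions. Where on the path does the transition state lie? How high is it? Does H5 leave O5 and arrive at N2 in one motion or in two?

Two conventions, then we walk. On bond orders, by bond order is meant the Wiberg bond order in the IAO basis. On energies, what follows is electronic energy at B3LYP-D3(BJ)/def2-SVP in the gas phase wherever nothing else is named, with each barrier counted from the minimum at the reactant end of the path.

Take the hydrogen question at once, looking only at H5 and its two partners: along the path N2-H5 and O5-H5 change together.

Now go to the top of the path and look at where H5 stands between O5 and N2, and at the gap between N7 and C4. The calculation gives this much: at 60% of the stretch of the path in which the bonds change the electronic energy at B3LYP-D3(BJ)/def2-SVP in the gas phase is 23.4 kcal/mol above the minimum at the reactant end of the path, with N7-C4 at 2.03 Å (bond order 0.40), N2-H5 at 1.13 Å (0.65), O5-H5 at 1.47 Å (0.26). Is that point the saddle? Yes, the transition state comes at 60% of the stretch of the path in which the bonds change.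

How high is the climb, then? For the path itself the calculation gives a barrier of 23.4 kcal/mol in electronic energy above the minimum at the reactant end of the path at B3LYP-D3(BJ)/def2-SVP in the gas phase. On the same geometries, a second treatment of the energy gives a barrier of 27.2 kcal/mol in electronic energy above the minimum at the reactant end of the path at ωB97M-V/def2-TZVP//B3LYP-D3(BJ)/def2-SVP in the gas phase.

What remains to look at beyond the saddle? Keep your eye on the ring-closing distance between N7 and C4, and on how far H5 has parted from O5. Also read the energy there against the reactant minimum. Near the product end, the calculation finds that at 99% of the stretch of the path in which the bonds change the electronic energy at B3LYP-D3(BJ)/def2-SVP in the gas phase is 21.1 kcal/mol above the minimum at the reactant end of the path, with N7-C4 at 1.76 Å (bond order 0.63), N2-H5 at 1.05 Å (0.81), O5-H5 at 1.85 Å (0.10).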